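On the board we have `CC(C)C[C:5](=O)[O:2]/[C:3](C)=[CH:7]\[C:1](C(F)(F)F)=[O:6]>>CC(C)C[C:5](=O)[O:6]/[C:1](C(F)(F)F)=[CH:7]\[C:3](C)=[O:2]`. C5 is a carbonyl carbon that carries an isobutyl chain, and on the left it is bonded to O2. O2 sits on C3, which also bears a methyl group and is doubly bonded to C7. C7 is joined to C1, and C1 carries the trifluoromethyl group and a doubly bonded O6. On the right, C5 sits on O6, O2 is the doubly bonded oxygen on C3, and the methyl and trifluoromethyl groups stay on their carbons. The step drawn here, read from left to right, is a 1,5-shift of an acyl group between the two oxygens of an enol ester of a 1,3-dicarbonyl compound. So O6-C5 forms and O2-C5 breaks. Along the chain, C1-C7 rises to a double bond and C3-O2 rises to a double bond, while O6-C1 drops to a single bond and C7-C3 drops to a single bond.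

What would we expect from these structures alone? The forecaster pictured one saddle point with C5 flanked by O2 and O6, and it expected no discrete intermediate. The forecaster reasoned that a ketone on the trifluoromethyl carbon should be destabilized relative to a methyl ketone, so the acyl group should gain by moving onto O6. The forecaster concluded that such a downhill step should place its transition state early. It expected O6-C5 to change before O2-C5 within that one motion. The forecaster judged that O6 should be a weak nucleophile, and it reasoned that this should pull against the favourable energy of the step. From that balance the forecaster inferred a figure for the barrier.

We now walk the path from the reactant end, and we need two conventions. Barriers are counted from the minimum at the reactant end of the path; unless something else is named they are given in electronic energy, in the gas phase, at B3LYP-D3(BJ)/def2-SVP. Bond orders are Wiberg bond orders in the IAO basis. The two bonds to watch are O6-C5 and O2-C5. 24% into the stretch of the path in which the bonds change, the electronic energy at B3LYP-D3(BJ)/def2-SVP in the gas phase stands at 5.1 kcal/mol above the minimum at the reactant end of the path; O6-C5 is 2.22 Å long (bond order 0.09), O2-C5 is 1.45 Å long (0.84). Where does the transition state lie? The transition state comes at 53% of the stretch of the path in which the bonds change. The blind forecast that the transition state would be early does not hold: judged by how far the bond changes have come, the transition state is central. At C5 we look at the same two bonds again. 53% into the stretch of the path in which the bonds change, the electronic energy at B3LYP-D3(BJ)/def2-SVP in the gas phase stands at 12.5 kcal/mol above the minimum at the reactant end of the path; O6-C5 is 1.81 Å long (bond order 0.41), O2-C5 is 1.80 Å long (0.42). The point at 53% of that stretch is not the path's end: its energy stands 13.0 kcal/mol above the minimum at the product end of the path. The step has a -0.5 kcal/mol reaction energy in electronic energy between the minima at the two ends of the path at B3LYP-D3(BJ)/def2-SVP in the gas phase.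

How high is the climb? The calculation gives a barrier in electronic energy above the minimum at the reactant end of the path at B3LYP-D3(BJ)/def2-SVP in the gas phase that comes to 12.5 kcal/mol. Beside it stands a barrier in electronic energy above the minimum at the reactant end of the path at ωB97M-V/def2-TZVP//B3LYP-D3(BJ)/def2-SVP in the gas phase that comes to 15.1 kcal/mol. The blind forecast of 29.0 kcal/mol for the barrier in electronic energy above the minimum at the reactant end of the path at B3LYP-D3(BJ)/def2-SVP in the gas phase was 16.5 kcal/mol too high. Do O6-C5 and O2-C5 change together or one after the other? The blind forecast that O6-C5 would change before O2-C5 along the path has the numbers leaning against it: they put O2-C5 ahead, though not by enough on every measure for a firm call. O6-C5 reaches half of its change at 56% of the stretch of the path in which the bonds change, and O2-C5 reaches half of its change at 50% of that stretch. On the shape of the path, the blind forecast that the path would run in one stage holds: the path has a single stage.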